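`CC[C:7]#[N+:3][CH2-:1].CS[C:2]#[C:8]C>>CC[C:7]1=[N:3][CH2:1][C:8](C)=[C:2]1SC`

`CC[C:7]#[N+:3][CH2-:1].C[C:8]#[C:2]C(F)(F)F>>CC[C:7]1=[N:3][CH2:1][C:8](C)=[C:2]1C(F)(F)F`

The two reactions drawn here belong to one class: read from left to right, each is a 1,3-dipolar cycloaddition of a nitrile ylide to an alkyne.

The single change between the two structures lies on C2 of the alkyne: the methylthio member bears a methylthio group there, attached through sulfur, and the trifluoromethyl member bears a trifluoromethyl group, attached through its carbon. C2 is itself a reacting atom, one that gains a bond, and the changed group stands directly on it. All else is shared. The nitrile ylide is the same molecule in both members: a chain in which the methylene carbon C1, formally negative, is bonded to the formally positive nitrogen N3, which is triply bonded to C7, and C7 carries an ethyl group. In the alkyne, C2 is triply bonded to C8, and C8 carries a methyl group. In both members two bonds form, C7-C2 and C1-C8, and no bond breaks. C2-C8 drops to a double bond, and the carbon-nitrogen triple bond of the ylide becomes a double bond. Each product is a five-membered ring of four carbons and one nitrogen. This ring holds a methylene group flanked by the nitrogen and the methyl-bearing carbon, and the methylthio or trifluoromethyl group stays on the ring carbon between the methyl-bearing and ethyl-bearing carbons.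

Two barriers that lie 1.0 kcal/mol or less apart count as too close to call; the energies at both levels rest on the geometries optimised at B3LYP-D3(BJ)/def2-SVP; both members' barriers are counted from the separated molecules; the numbers compared are electronic energies in the gas phase. The barriers at M06-2X/def2-TZVP are 7.4 kcal/mol for the methylthio member and 3.1 kcal/mol for the trifluoromethyl member; the trifluoromethyl member's is the lower by 4.3 kcal/mol. The methylthio member's barrier stands at 6.9 kcal/mol and the trifluoromethyl member's at 3.0 kcal/mol at ωB97M-V/def2-TZVP: the trifluoromethyl member has the lower barrier, by 3.9 kcal/mol. The methylthio member's barrier moves by -0.5 kcal/mol from M06-2X/def2-TZVP to ωB97M-V/def2-TZVP, the trifluoromethyl member's by -0.1 kcal/mol; taken as the trifluoromethyl member's barrier less the methylthio member's, the gap is -4.3 kcal/mol at M06-2X/def2-TZVP and -3.9 kcal/mol at ωB97M-V/def2-TZVP, a move of 0.4 kcal/mol. For the 218 pairs counted in this class, which 239 reactions make up, a single barrier moves by a median of 0.4 kcal/mol, the gap of a pair by a median of 0.2 kcal/mol, signs left aside; eight of ten gaps stay within 0.3 kcal/mol; 131 of the pairs have a gap that is called at M06-2X/def2-TZVP: at ωB97M-V/def2-TZVP the order is kept in 126 of these, turned round in none and too close to call in 5; the count takes in this pair too. Should a further pair of this class come up, the gap at M06-2X/def2-TZVP stands for the gap at ωB97M-V/def2-TZVP, give or take 0.3 kcal/mol in eight cases of ten; a barrier by itself moves by 0.4 kcal/mol in the median, at least twice as far as a gap (0.2 kcal/mol); the 0.3 kcal/mol comes from the spread of the gaps' moves and says nothing of the error of either level. This pair's own move of the gap, 0.4 kcal/mol, lies beyond the 0.3 kcal/mol that covers eight cases of ten; the order of the two holds, with the trifluoromethyl member the lower at M06-2X/def2-TZVP as at ωB97M-V/def2-TZVP.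

How often such an estimate holds was counted on some computed cases of the class; for further cases it may hold less often.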